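In the dipole `CC(=O)[C:6]#[N+:1][O-:3]` an acetyl group sits on C6, which is joined to N1, and N1 carries O3; as drawn, N1 bears the positive and O3 the negative formal charge. In the alkene `CC(C)O[CH:4]=[CH2:2]` the isopropoxy group stands on C4, and C2 is an unsubstituted methylene end. The product `CC(=O)[C:6]1=[N:1][O:3][CH2:2][C@@H:4]1OC(C)C` is a ring in which C6-C4 forms and O3-C2 forms, while C4-C2 drops to a single bond and C6-N1 drops to a double bond.

The forecaster reasoned that both new bonds would close in the same transition state. It reasoned that the acetyl group should pull electrons out of the dipole, and that the isopropoxy group should push electrons into the alkene. The forecaster concluded that this pairing should bring the barrier beneath that of an unactivated pair. For the reaction energy, the forecaster argued that two pi bonds would be traded for two sigma bonds, and that the balance should be a large release of energy.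

Before any value is quoted the convention has to be fixed: energies are given in electronic energy at ωB97M-V/def2-TZVP//B3LYP-D3(BJ)/def2-SVP in the gas phase, unless something else is named, and a barrier is counted from the separated molecules. For the saddle point, whose reacting atoms form a ring of five, the calculation gives a barrier of 16.2 kcal/mol in electronic energy above the separated molecules at ωB97M-V/def2-TZVP//B3LYP-D3(BJ)/def2-SVP in the gas phase. On the height of this climb, the blind forecast of 12.0 kcal/mol for the barrier in electronic energy above the separated molecules at ωB97M-V/def2-TZVP//B3LYP-D3(BJ)/def2-SVP in the gas phase was 4.2 kcal/mol too low. The two sides of the step are separated by a reaction energy in electronic energy between the separate, relaxed molecules of the two sides at ωB97M-V/def2-TZVP//B3LYP-D3(BJ)/def2-SVP in the gas phase that comes to -49.5 kcal/mol. The blind forecast of -45.0 kcal/mol for the reaction energy in electronic energy between the separate, relaxed molecules of the two sides at ωB97M-V/def2-TZVP//B3LYP-D3(BJ)/def2-SVP in the gas phase was 4.5 kcal/mol too high.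

The same saddle point can be quoted in other kinds of energy. Zero-point energy is the vibrational energy that a molecule keeps even in its lowest vibrational state. With it included, the result is a barrier of 17.1 kcal/mol in electronic energy with zero-point energy above the separated molecules at ωB97M-V/def2-TZVP//B3LYP-D3(BJ)/def2-SVP in the gas phase. The thermal terms lead to a barrier of 16.5 kcal/mol in enthalpy above the separated molecules at ωB97M-V/def2-TZVP//B3LYP-D3(BJ)/def2-SVP in the gas phase. The next kind is the free energy: going from electronic energy to free energy (harmonic, 1 atm) at B3LYP-D3(BJ)/def2-SVP in the gas phase raises the barrier, counted from the separated molecules, by 14.0 kcal/mol. The corresponding value is a barrier of 30.3 kcal/mol in free energy (harmonic, 1 atm) above the separated molecules at ωB97M-V/def2-TZVP//B3LYP-D3(BJ)/def2-SVP in the gas phase. Treating the low modes differently yields a barrier of 31.1 kcal/mol in free energy (low modes after Grimme, 1 atm) above the separated molecules at ωB97M-V/def2-TZVP//B3LYP-D3(BJ)/def2-SVP in the gas phase. A change of standard state leaves a barrier of 28.4 kcal/mol in free energy (harmonic, 1 M) above the separated molecules at ωB97M-V/def2-TZVP//B3LYP-D3(BJ)/def2-SVP in the gas phase.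

The level of theory is the remaining choice: keeping the structures of the saddle point and of the minima on both sides as B3LYP-D3(BJ)/def2-SVP gave them, the barrier in electronic energy above the separated molecules in the gas phase is 10.5 kcal/mol at B3LYP-D3(BJ)/def2-SVP, 8.6 kcal/mol at B3LYP-D3(BJ)/6-31G(d), 14.0 kcal/mol at B3LYP-D3(BJ)/def2-TZVP, 19.4 kcal/mol at M06-2X/def2-TZVP and 16.2 kcal/mol at ωB97M-V/def2-TZVP. Against the level of the geometry itself, in electronic energy in the gas phase, the change from B3LYP-D3(BJ)/def2-SVP to B3LYP-D3(BJ)/def2-TZVP//B3LYP-D3(BJ)/def2-SVP raises the barrier, counted from the separated molecules, by 3.4 kcal/mol. With another functional, in electronic energy in the gas phase, the change from B3LYP-D3(BJ)/def2-SVP to M06-2X/def2-TZVP//B3LYP-D3(BJ)/def2-SVP raises the barrier, counted from the separated molecules, by 8.9 kcal/mol.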